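The reactant side is one molecule, a five-membered ring holding one oxygen, a ketone, a carbon bearing two methyl groups, and a double bond whose inner carbon carries a hydroxyl group. The whole change as drawn is `C[C:7]1(C)O[CH:5]=[C:6](O)[C:4]1=[O:9]>>C[C:7]1(C)O[C@@H:5]1[C:6](O)=[C:4]=[O:9]`. On the product side a three-membered oxygen ring sits next to a ketene that keeps the hydroxyl group. C7-C5 forms and C7-C4 breaks.

The Wiberg bond orders (IAO basis, at B3LYP-D3(BJ)/def2-SVP) of the bonds that change, each at the reactant end of the path, at the transition state and at the product end: C7-C5 0.00, 0.50, 0.95; C7-C4 0.92, 0.24, 0.00; C4-C6 1.08, 1.46, 1.62; C4-O9 1.74, 1.90, 2.06; C6-C5 1.57, 1.15, 0.99.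

C7 is the carbon with the two methyl groups, C4 is the ketone carbon, and C5 is the ring carbon that bears a hydrogen and sits next to the ring oxygen. For these two bonds the calculation finds that of the bonds that form or break, C7-C4, which breaks, has come furthest at the transition state, 74% of its change in bond order, and C7-C5, which forms, least, 53%.

Atom by atom, the IAO charge, at B3LYP-D3(BJ)/def2-SVP, in e at the reactant end of the path, the transition state, the product end: C7 0.19, 0.18, 0.23; C4 0.30, 0.32, 0.39; C6 0.08, 0.02, -0.02; C5 0.05, 0.10, 0.04; O9 -0.45, -0.34, -0.26.

O9 is the ketone oxygen of the reactant and the end oxygen of the ketene in the product. It is bonded to C4 and sits next to the C7-C4 bond, one atom outside the ring. In the computed charges the largest shift toward positive charge among the labelled atoms on the way to the transition state is O9's: 0.11 e.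

By the transition state about half of the shift in charge on the labelled atoms has taken place.

For moving the dimethyl carbon C7 from C4 to C5, the computed path shows an 87.9 kcal/mol barrier in electronic energy above the minimum at the reactant end of the path at ωB97M-V/def2-TZVP//B3LYP-D3(BJ)/def2-SVP in the gas phase.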